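`FC(F)[C:3]#[N+:1][S-:7].C[C:6](C)=[CH:4]C1CC1>>C[C:6]1(C)[S:7][N:1]=[C:3](C(F)F)[C@H:4]1C1CC1`

`C[C:3]#[N+:1][S-:7].C[C:6](C)=[CH:4]C1CC1>>C[C:3]1=[N:1][S:7][C:6](C)(C)[C@@H:4]1C1CC1`

The pair shown is made of two reactions of a single class: from left to right as drawn, a 1,3-dipolar cycloaddition of a nitrile sulfide to an alkene each time.

The single change between the two reactions is the group on C3: the difluoromethyl member carries a difluoromethyl group there, the methyl member a methyl group. On the left-hand side of each reaction stand two separate molecules. One is the nitrile sulfide, in which C3, N1 and S7 form a chain; N1 bears a formal positive charge and S7 a formal negative charge. The other is the alkene, the same molecule in both members: C6 bears two methyl groups, and C4 bears a hydrogen and a cyclopropyl group. On the right-hand side stands one molecule, with a five-membered ring of C3, N1, S7, C6 and C4 and no formal charges. Two bonds form, in both members alike: C3-C4 and S7-C6. C4-C6 drops to a single bond. C3-N1 is drawn triple on the left-hand side and double on the right-hand side. The varied group sits directly on C3, an atom whose bonds change, on both sides of each reaction.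

The same structures, those optimised in the gas phase, are used in both media; neither the kind of energy nor the level changes: each number is an electronic reaction energy at B3LYP-D3(BJ)/def2-SVP; one definition serves both members: right-hand side less left-hand side, taken between the separate, relaxed molecules of the two sides; a difference of 1.0 kcal/mol or less is too close to call; above that, the lower reaction energy is the more negative or less positive one.

For the reaction energy in the gas phase the calculation returns -52.9 kcal/mol for the difluoromethyl member and -41.7 kcal/mol for the methyl member, so that the difluoromethyl member lies 11.2 kcal/mol lower.

The reaction energies in a conductor-like polarizable continuum model of acetonitrile are -51.8 kcal/mol (the difluoromethyl member) and -38.5 kcal/mol (the methyl member); the difluoromethyl member's reaction energy is the lower of the two, by 13.3 kcal/mol.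

The methyl member's reaction energy less the difluoromethyl member's equals the energy of an exchange on paper, in which the methyl member's reaction runs forwards and the difluoromethyl member's backwards.

Between the gas phase and the conductor-like model of acetonitrile the shifts in reaction energy are +1.1 kcal/mol for the difluoromethyl member, +3.2 kcal/mol for the methyl member: the difference goes from +11.2 kcal/mol to +13.3 kcal/mol, a change of 2.1 kcal/mol.

For this class the count runs over 1,131 pairs, which draw on 621 reactions: one reaction energy shifts by 2.7 kcal/mol and a pair's difference by 0.8 kcal/mol (median sizes); in eight pairs out of ten the difference changes by 1.6 kcal/mol at most; a lower member is named in the gas phase in 879 pairs; in the conductor-like model of acetonitrile that member stays lower in 811, gives way in 2, and the call is too close in 66; this pair was itself counted.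

On a further pair from this class, the difference in the gas phase serves as the estimate in the conductor-like model of acetonitrile, to within 1.6 kcal/mol eight times out of ten; the ranking is kept in 811 of 879 ranked pairs; the 0.8 kcal/mol of a difference compares with 2.7 kcal/mol for a reaction energy on its own: at least double; the accuracy of the continuum model is not what these counts test.

Carried over unchanged, this pair's difference would be off by 2.1 kcal/mol, outside the 1.6 kcal/mol allowed; in the gas phase as in the conductor-like model of acetonitrile, the lower reaction energy belongs to the difluoromethyl member.

How often such an estimate holds was counted on some computed cases of the class; for further cases it may hold less often.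

With the geometries unchanged, a better level, ωB97M-V/def2-TZVP, gives gas-phase reaction energies of -60.9 kcal/mol for the difluoromethyl member and -49.5 kcal/mol for the methyl member.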